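`C[C:5](C)=[S+:2][O-:1].C[Si](C)(C)C[C:7]#[CH:6]`

Reading the drawing: two methyl groups sit on C5, a lone hydrogen sits on C6, and C7 carries a methylene group that leads to a trimethylsilyl group. The step as drawn: `C[C:5](C)=[S+:2][O-:1].C[Si](C)(C)C[C:7]#[CH:6]>>C[Si](C)(C)C[C:7]1=[CH:6][C:5](C)(C)[S:2][O:1]1`. The step drawn here, read from left to right, is a 1,3-dipolar cycloaddition of a sulfine (a thiocarbonyl oxide) to an alkyne.

Taking the sulfine `C[C:5](C)=[S+:2][O-:1]` on its own: it's a three-atom chain of C5, S2 and O1. C5 is double-bonded to S2, S2 has the formal plus charge, and O1 is the terminal atom with the formal minus charge. S2 carries nothing beyond C5 and O1, and C5 has no hydrogen on it.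

The alkyne `[CH:6]#[C:7]C[Si](C)(C)C` is terminal. C6 is the end carbon, C7 is the inner one, and the triple bond runs between them. Silicon stands one atom out from C7, with three methyl groups of its own, and the methylene group is the link.

Now the pairing. The two ends of the chain meet the two alkyne carbons: C5 goes to C6, and O1 goes to C7. So the carbon with the two methyl groups bonds to the alkyne end that has the hydrogen, and oxygen bonds to the alkyne carbon with the silylmethyl group. Two bonds form, C5-C6 and O1-C7, and nothing breaks as drawn. C5-S2 drops to a single bond, and C6-C7 goes from triple to double. At the saddle point the reacting atoms form a ring of five atoms.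

The product `C[C:5]1(C)[CH:6]=[C:7](C[Si](C)(C)C)[O:1][S:2]1` is a neutral five-membered ring holding one sulfur, one oxygen and a new double bond between C6 and C7. C5 now bears its two methyl groups plus S2 and C6, and C7 bears O1 and the silylmethyl group.

Barriers from the separated molecules, in electronic energy, in the gas phase, on geometries optimised at B3LYP-D3(BJ)/def2-SVP. -0.6 kcal/mol: by so much this step's barrier moves from M06-2X/def2-TZVP, 22.9 kcal/mol, to ωB97M-V/def2-TZVP, 22.3 kcal/mol. For that change the class's median is -0.5 kcal/mol over 511 steps computed alike; eight of ten lie between -1.1 kcal/mol and +0.2 kcal/mol; this step lies inside that span. Between M06-2X/def2-TZVP and ωB97M-V/def2-TZVP the class's median move is small, -0.5 kcal/mol: on a next step of this class computed alike it is the allowance that counts: 0.7 kcal/mol around the barrier at M06-2X/def2-TZVP with the median added, as in eight of ten or more of these steps. This step's own sum, 22.4 kcal/mol, misses its barrier at ωB97M-V/def2-TZVP by 0.1 kcal/mol: within the allowance.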